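The groups at the reacting atoms can be read straight off the drawing: `[CH:4]#[N+:9][CH2-:8].C/[N:6]=[CH:2]/CC(F)F>>C[N:6]1[CH2:8][N:9]=[CH:4][C@H:2]1CC(F)F`. The step drawn here, read from left to right, is a 1,3-dipolar cycloaddition of a nitrile ylide to an imine.

The nitrile ylide is a chain of three heavy atoms. C4 is its terminal carbon, bearing one hydrogen and tied to N9 by a triple bond. N9 carries the formal positive charge. C8 is a methylene end with two hydrogens and the formal negative charge. The imine has a methyl group on N6. Its carbon, C2, bears one hydrogen and a difluoroethyl side chain, in which a methylene group joins C2 to a carbon with two fluorines.

Two bonds form: C4-C2 joins the hydrogen-bearing end of the ylide to the imine carbon, and C8-N6 joins the methylene end to the imine nitrogen. C2-N6 drops to a single bond. The product has a new five-membered ring of N6, C8, N9, C4 and C2, with a carbon-nitrogen double bond in place of the triple bond of the ylide and no formal charges. C2 now bears C4 and is a stereocentre, and N6 now bears C8 and has three single bonds.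

B3LYP-D3(BJ)/def2-SVP, gas phase, for energies, geometries and harmonic frequencies alike; in this class two molecules meet at the saddle point, and both barriers count from the separated molecules. No vibration is ever at rest; what all of them keep at absolute zero is the zero-point energy, and its change enters the barrier. In electronic energy the barrier is 3.7 kcal/mol, with zero-point energy 5.6 kcal/mol: this step's correction comes to +1.9 kcal/mol. Among 30 steps of this class the correction runs from +1.3 kcal/mol to +2.0 kcal/mol in four cases of five, with +1.7 kcal/mol as its median; the step told here lies inside that range. For a further step of the class: its electronic barrier plus 1.7 kcal/mol, margin 0.4 kcal/mol: enough in at least four of five counted steps. On this step the rule predicts 5.4 kcal/mol, the calculation finds 5.6 kcal/mol, 0.2 kcal/mol away, inside the margin.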